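Which groups sit on and next to the reacting atoms in `COC(=O)[C:3](/[CH:7]=[N:6]/c1cccc(F)c1)=[N+:2]=[N-:4]>>COC(=O)[c:3]1[cH:7][n:6](-c2cccc(F)c2)[n:4][n:2]1`?

The step drawn here, read from left to right, is a ring closure of an alpha-diazoimine to a 1,2,3-triazole.

C3 is the carbon at the centre of the open-chain reactant. It carries three neighbours: the carbonyl carbon of the methyl ester group, the diazo nitrogen N2, and C7. N2 bears the formal positive charge and is joined to the terminal nitrogen N4, which bears the formal negative charge. C7 carries one hydrogen and is doubly bonded to N6. N6 carries an aryl group, a phenyl ring with fluorine meta to the nitrogen. That phenyl ring is the one ring in the reactant.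

Which atoms have to meet? The atoms N4, N2, C3, C7 and N6 form an open chain, and N4 and N6 are its two ends. A bond between those ends closes a ring.

Which bonds change between the drawn structures? N6-N4 forms, and it is the one new bond between atoms that were apart in the reactant. No bond is drawn as breaking. With the product written in alternating single and double bonds, N6-C7 and C3-N2 drop to single bonds and C7-C3 gains double-bond character.

What is new in the product? It has a new five-membered ring, and the formal charges of the diazo group are gone. The ring is made up of C3, C7, N6, N4 and N2. N6 now has three neighbours, the aryl group, C7 and N4, while N4 and N2 carry no substituent. The ester group stays on C3 and the hydrogen stays on C7.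

Both barriers are electronic energies in the gas phase, counted from the reactant at its lowest located minimum, on geometries from B3LYP-D3(BJ)/def2-SVP. 8.0 kcal/mol at B3LYP/def2-SVP, 7.4 kcal/mol at B3LYP-D3(BJ)/def2-SVP: this step's barrier moves by -0.6 kcal/mol between the two. In its class, 65 steps computed alike, the same change comes to -0.6 kcal/mol in the median and to between -1.0 kcal/mol and +0.2 kcal/mol in eight of ten: this step lies inside that span. Add the class's median to a barrier at B3LYP/def2-SVP: in eight of ten or more of these steps the sum lay within 0.8 kcal/mol of the barrier at B3LYP-D3(BJ)/def2-SVP; on a next step of the class allow for as much. For this step too the sum came within the allowance: 7.4 kcal/mol, 0.0 kcal/mol from its barrier at B3LYP-D3(BJ)/def2-SVP; without the median added the miss is 0.6 kcal/mol; this step is one of the 65 steps counted.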